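`CC(=O)[N-:5][N+:3](C)=[CH2:8].CO[C:2](C)=[CH2:9]`

Let us start with the bonds. C8-C9 forms, and N5-C2 forms. That is all that has to be made, and as drawn nothing has to be broken. We write the two reactants side by side: `CC(=O)[N-:5][N+:3](C)=[CH2:8]` and `CO[C:2](C)=[CH2:9]`. In one of them C8 is a methylene end doubly bonded to N3, N3 carries the formal positive charge and a methyl group, and N5 next to it carries the formal negative charge and the acetyl group. In the other, C9 is a methylene end doubly bonded to C2, and C2 bears a methyl group and a methoxy group. As the ring closes, C8-N3 drops to a single bond and C9-C2 drops to a single bond. The product is `CO[C@:2]1(C)[N:5](C(C)=O)[N:3](C)[CH2:8][CH2:9]1`, a five-membered ring, and the saddle point we have located is the endo one. Endo and exo go by the alkene's methyl group here, and not by its ether group.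

Now we want a height for that saddle point. How high is it, and counted from where? Before any value goes on the board we fix our convention: barriers are counted from the separated molecules; unless something else is named they are given in electronic energy, in the gas phase, at ωB97M-V/def2-TZVP//B3LYP-D3(BJ)/def2-SVP. With that settled, the calculation gives a barrier in electronic energy above the separated molecules at ωB97M-V/def2-TZVP//B3LYP-D3(BJ)/def2-SVP in the gas phase that comes to 12.5 kcal/mol.

There is another place from which we can count. What is the climb from there? For the same saddle point we obtain a barrier in electronic energy above the complex of the two partners at ωB97M-V/def2-TZVP//B3LYP-D3(BJ)/def2-SVP in the gas phase that comes to 15.0 kcal/mol. How far apart are the two zeros at the level of the geometry itself? There, counted from the complex of the two partners the barrier in electronic energy at B3LYP-D3(BJ)/def2-SVP in the gas phase is 5.9 kcal/mol higher than counted from the separated molecules. Keep basis-set superposition in mind: with a double-zeta basis, partners that sit close use each other's basis functions, so the complex and the saddle point both come out a few kcal/mol too low relative to the separated molecules.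

Next we turn to the level. What do the same structures give elsewhere? Side by side, keeping the structures of the saddle point and of the minima on both sides as B3LYP-D3(BJ)/def2-SVP gave them, the barrier in electronic energy above the separated molecules in the gas phase is 5.9 kcal/mol at B3LYP-D3(BJ)/def2-SVP, 10.6 kcal/mol at B3LYP-D3(BJ)/def2-TZVP, 9.5 kcal/mol at PBE0-D3(BJ)/def2-TZVP, 12.6 kcal/mol at ωB97X-D/def2-TZVP and 12.5 kcal/mol at ωB97M-V/def2-TZVP. Taking the shifts one at a time, going from B3LYP-D3(BJ)/def2-SVP to B3LYP-D3(BJ)/def2-TZVP//B3LYP-D3(BJ)/def2-SVP, in electronic energy in the gas phase, raises the barrier, counted from the separated molecules, by 4.7 kcal/mol. Likewise, going from B3LYP-D3(BJ)/def2-SVP to PBE0-D3(BJ)/def2-TZVP//B3LYP-D3(BJ)/def2-SVP, in electronic energy in the gas phase, raises the barrier, counted from the separated molecules, by 3.5 kcal/mol. For the range-separated functional among these shifts, going from B3LYP-D3(BJ)/def2-SVP to ωB97X-D/def2-TZVP//B3LYP-D3(BJ)/def2-SVP, in electronic energy in the gas phase, raises the barrier, counted from the separated molecules, by 6.7 kcal/mol.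

One thing remains on the board, the medium. What does a continuum around the molecules do to this height? Here, going from the gas phase to a conductor-like polarizable continuum model of toluene at B3LYP-D3(BJ)/def2-SVP, in electronic energy, moves the barrier, counted from the separated molecules, by 0.7 kcal/mol, which counts as about the same.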